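I start with the bonds. In `C[CH2:7][OH:6].COc1ccccc1[C:2](C(F)F)=[O:1]>>C[CH:7]=[O:6].COc1ccccc1[C@H:2](C(F)F)[OH:1]`, H7-C2 and H6-O1 form, while H7-C7 and O6-H6 break. So H7 travels from C7 to C2, and H6 travels from O6 to O1. Two hydrogens change hands between the ethanol and the ketone. C7-O6 rises to a double bond. C2-O1 drops to a single bond. The products are `CC=O` and the alcohol `COc1ccccc1[C@@H](O)C(F)F`.

Now the one change. In that reaction, C2 bears a 2-methoxyphenyl group. The second reaction takes `[O:1]=[C:2](c1ccc(Br)cc1)C(F)F` as its ketone, with a 4-bromophenyl group on C2. Its alcohol is `[OH:1][C@H:2](c1ccc(Br)cc1)C(F)F`. The ethanol stays as it was, and so does the difluoromethyl group on C2. The varied group therefore sits directly on an atom that gains a bond. Within that group, the methoxy group stands on a ring carbon adjacent to the one bound to C2. The bromine stands on the ring carbon opposite it.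

That leaves me with open questions. What does the swap do to the barrier? What do the two transition states look like? Where does each reaction end?

I need a convention for the energies: here the level is ωB97M-V/def2-TZVP//B3LYP-D3(BJ)/def2-SVP in the gas phase, energies are told in electronic energy and a barrier is measured from the separated molecules, save where something else is named. For the swap on C2, going from the 2-methoxyphenyl member to the 4-bromophenyl member raises the barrier in electronic energy above the separated molecules at ωB97M-V/def2-TZVP//B3LYP-D3(BJ)/def2-SVP in the gas phase by 2.4 kcal/mol, from 24.6 kcal/mol to 27.0 kcal/mol.

I turn to the transition states, and I fix my terms for bond change: the bond orders are of Wiberg's kind, in the IAO basis, at B3LYP-D3(BJ)/def2-SVP. The varied group stands on C2. The bond I ask about now is H7-C2, then H6-O1 at the carbonyl oxygen, then the two breaking bonds, H7-C7 and O6-H6, on the ethanol. How long is each, how far has each come, and how evenly do they change? The two members are about the same in the H7-C2 distance, the H6-O1 distance, the H7-C7 distance, the O6-H6 distance, the mean share of their change in bond order that the four forming and breaking bonds have made and the synchronicity, all at the transition state.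

Does any one bond stand out within a member? H7-C2, H6-O1, H7-C7 and O6-H6 are about equally far along at the transition state of the 2-methoxyphenyl member. I ask again for the 4-bromophenyl member, and at the transition state of the 4-bromophenyl member, H7-C2, H6-O1, H7-C7 and O6-H6 are about equally far along. Where on the path does the saddle point stand? The transition state is central in both members.

Next I go to the far end of the path, with the alcohol and the aldehyde apart. The reaction energy in electronic energy between the separate, relaxed molecules of the two sides at ωB97M-V/def2-TZVP//B3LYP-D3(BJ)/def2-SVP in the gas phase for the 4-bromophenyl member, -2.8 kcal/mol, is higher than that for the 2-methoxyphenyl member, -4.8 kcal/mol.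

I go back to the barrier once more. The barrier in electronic energy above the separated molecules at B3LYP-D3(BJ)/def2-SVP in the gas phase for the 4-bromophenyl member, 18.1 kcal/mol, is higher than that for the 2-methoxyphenyl member, 15.9 kcal/mol.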